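`C=[C:1]=[N:6]C.[H]/N=[C:7](/C)[O:3]C`

Bonds to make and break here: C7-N6, O3-C1 and C7-O3, all labelled in `C=[C:1]=[N:6]C.[H]/N=[C:7](/C)[O:3]C>>[H]/N=[C:7](/C)[N:6](C)[C:1](=C)[O:3]C`. The class of this step gathers steps that start from two molecules, drawn from a public data set and recomputed alike, in each of which, as here, a carbon-nitrogen bond forms, a carbon-oxygen bond forms, a carbon-oxygen bond breaks and a carbon-nitrogen double bond becomes a single bond. Membership goes by the changing bonds and by which of them share an atom, not by what else the molecules bear; the largest member has 10 non-hydrogen atoms. The left partner is a ketenimine: C1 carries a double bond to a terminal methylene and a double bond to N6, and nothing else. N6 bears one methyl group. The right partner is an imidate. C7 bears a methyl group, a double bond to a nitrogen with one hydrogen on it, and O3. O3 carries a methyl group of its own, which makes it a methoxy oxygen. C7-N6 forms between the ketenimine nitrogen and the imidate carbon. O3-C1 forms and C7-O3 breaks, which hands the methoxy group from C7 to C1. N6-C1 drops to a single bond. At the saddle point the reacting atoms C7, N6, C1 and O3 form a ring of four atoms. New in the product: N6 now bears three carbons, namely C7, C1 and its methyl group; C7 bears N6 where O3 stood, along with its double bond to nitrogen; and C1 bears the methoxy oxygen O3 along with N6 and its methylene. On geometries from B3LYP-D3(BJ)/def2-SVP throughout: electronic energies in the gas phase, with barriers from the separated molecules. -1.4 kcal/mol: by so much this step's barrier moves from M06-2X/def2-TZVP, 48.3 kcal/mol, to ωB97M-V/def2-TZVP, 46.9 kcal/mol. For that change the class's median is -2.6 kcal/mol over 70 steps computed alike; eight of ten lie between -3.7 kcal/mol and -1.7 kcal/mol; this step lies over the upper end of that span. The barrier at ωB97M-V/def2-TZVP of a next step computed alike is estimated by its barrier at M06-2X/def2-TZVP with the class's median added, give or take 1.1 kcal/mol: it held in eight of ten or more of these steps. Two distances for this step: 1.4 kcal/mol between its barriers at M06-2X/def2-TZVP and at ωB97M-V/def2-TZVP as they stand, 1.2 kcal/mol once the median is added (45.7 kcal/mol): the latter is outside the allowance. This step is itself among the 70 steps counted.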